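Which groups stand at the reacting atoms of `C[SiH:9](C)[C@H:6]1[CH:7]=[CH:4][CH:5]=[C:8]1c1ccoc1>>C[SiH:9](C)[C@@:8]1(c2ccoc2)[CH:6]=[CH:7][CH:4]=[CH:5]1`? Si9 carries two methyl groups and one hydrogen, and its fourth bond runs to C6. C6 also carries a hydrogen. Its ring neighbour C8 carries no hydrogen but a furan ring, joined through a furan carbon that is not bonded to the furan oxygen. The step drawn here, read from left to right, is a [1,5]-sigmatropic shift of a silyl group around a cyclopentadiene ring.

What does the ring of the reactant look like? It is a five-membered carbon ring. C6 is its one saturated atom, with single bonds to C7 and C8. As drawn, C4-C7 and C8-C5 are the double bonds, and C5-C4 is the single bond between them. C7, C4 and C5 each carry a hydrogen.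

Which bonds change at silicon? Si9-C6 breaks and Si9-C8 forms. Si9 keeps its two methyl groups and its hydrogen, the furan ring stays on C8, and the hydrogen on C6 stays on C6.

Which bonds change within the ring? C6-C7 rises to a double bond, and C5-C4 rises to a double bond. C8-C5 drops to a single bond, and C4-C7 drops to a single bond. No ring bond breaks.

What is new in `C[SiH:9](C)[C:8]1(c2ccoc2)[CH:6]=[CH:7][CH:4]=[CH:5]1`? C8 is now the saturated atom of the ring and bears both Si9 and the furan ring, while C6 bears a hydrogen as its one substituent. The ring neighbours of C8, C6 and C5, are now both double-bonded carbons.

On geometries from B3LYP-D3(BJ)/def2-SVP throughout: electronic energies in the gas phase, with barriers from the reactant at its lowest located minimum. 15.1 kcal/mol at M06-2X/def2-TZVP, 15.7 kcal/mol at ωB97M-V/def2-TZVP: this step's barrier moves by +0.6 kcal/mol between the two. That move has a median of +1.0 kcal/mol in its class (212 steps computed alike) and runs from +0.7 kcal/mol to +1.1 kcal/mol in eight of ten: this step lies under the lower end of that span. A next step of this class computed alike: its barrier at M06-2X/def2-TZVP plus the class's median, give or take 0.3 kcal/mol, is what to expect at ωB97M-V/def2-TZVP: it held in eight of ten or more of these steps. For this step the sum did not come within the allowance: 16.1 kcal/mol, 0.4 kcal/mol from its barrier at ωB97M-V/def2-TZVP.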